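The reactant `COC[C@H]1[C@H](C(=O)OC)[C@@:2]2(C)[N:4]=[N:3][C@@H:7]1[N:1]=[N:9]2` is bicyclic, and its two bridgehead carbons are C2 and C7. C2 bears a methyl group and C7 a hydrogen. Three bridges of two atoms run between them. One is the pair N9 and N1, joined by a double bond, with N9 on C2 and N1 on C7. The second is the pair N4 and N3, also joined by a double bond, with N4 on C2 and N3 on C7. The third is a pair of carbons: the one on C2 carries the methyl ester group, and the one on C7 carries the methoxymethyl group. Any two bridges close a six-membered ring, so the skeleton holds three such rings. With the same labels, the reaction is `COC[C@H]1[C@H](C(=O)OC)[C@@:2]2(C)[N:4]=[N:3][C@@H:7]1[N:1]=[N:9]2>>COC[C@H]1[C@H](C(=O)OC)[C:2](C)=[N:4][N:3]=[CH:7]1.[N:1]#[N:9]`. Which bonds must change to reach the products? Dinitrogen, `[N:1]#[N:9]`, is made of N1 and N9, so that bridge must part from both bridgeheads: C2-N9 breaks and N1-C7 breaks. N9-N1 rises to a triple bond. Each bridgehead has then lost one bond to nitrogen. C2-N4 rises to a double bond, C7-N3 rises to a double bond, and N3-N4 drops to a single bond. No pair of atoms becomes newly bonded in this step: every other change is one of bond order between atoms already joined. The product `COC[C@@H]1[CH:7]=[N:3][N:4]=[C:2](C)[C@H]1C(=O)OC` keeps a ring of six atoms, made up of C2, N4, N3, C7 and the two carbons of the third bridge. The methyl group stays on C2, the hydrogen stays on C7, and the ester and methoxymethyl groups stay on their carbons; none of their bonds is among those that change. How high is the barrier to this loss of dinitrogen? No structure was relaxed in a solvent: each number there rests on single points at the gas-phase geometries and is set against the gas phase; energies are electronic, at B3LYP-D3(BJ)/def2-SVP, the barrier counted from the minimum at the reactant end of the path; 0.5 kcal/mol or less counts as about the same. For the step as drawn, the calculation finds a barrier of 9.1 kcal/mol in the gas phase. In acetonitrile the conductor-like model raises the barrier by 0.1 kcal/mol and SMD raises it by 0.4 kcal/mol: both count as about the same as in the gas phase. In toluene the conductor-like model raises the barrier by 0.1 kcal/mol and SMD raises it by 0.2 kcal/mol: both count as about the same as in the gas phase. Between the two solvents in the conductor-like model the barrier differs by 0.0 kcal/mol, which counts as about the same. The charges are IAO charges. The labelled atoms are the bridgehead carbons C2 and C7 and the nitrogens N1, N9, N3 and N4, and at them C2-N9 and N1-C7 break, C2-N4 and C7-N3 rise to double bonds, N9-N1 rises to a triple bond and N3-N4 drops to a single bond. The labelled atoms bear about as much charge, whatever its sign, at the transition state as at the reactant end of the path. In every 100 steps computed alike whose labelled atoms bear about as much charge, signs aside, at the transition state, acetonitrile in the conductor-like model lowers the barrier in 46, raises it in 18 and leaves it about the same in 36: this step belongs to the 36 with about the same barrier; in SMD acetonitrile leaves this step's barrier about the same.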